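`C=[C:7]([OH:8])[N:2](N)[C:5](C)=O`

Which bonds have to be made and broken, among C5-O8, N2-C5, C7-O8 and N2-C7? Read them off this reaction: `C=[C:7]([OH:8])[N:2](N)[C:5](C)=O>>C[C:5](=O)[OH:8].C=[C:7]=[N:2]N`. A carbon-oxygen bond forms, a carbon-nitrogen bond breaks, a carbon-oxygen bond breaks and a carbon-nitrogen single bond becomes a double bond: this pattern the step shares with the other members of its class, steps that start from one molecule, all from two public data sets, all recomputed at one level. For the class it counts which bonds change and which of them share an atom, nothing else in the molecule; no member has more than 10 non-hydrogen atoms.

Start with the reactant, one molecule with N2 at its centre. What does N2 carry? Three groups: an amino group, an acetyl group attached through its carbonyl carbon C5, and C7. And what does C7 carry? The hydroxyl oxygen O8 and a double bond to a methylene end. C5 bears a methyl group and its carbonyl oxygen.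

Now you can go through the changes. Where does O8 end up? On C5: C5-O8 forms and C7-O8 breaks. N2-C5 breaks as well, and that parts the acetyl group from N2. N2-C7 rises to a double bond. At the saddle point the reacting atoms N2, C5, O8 and C7 form a ring of four atoms.

What do you get? Two molecules. One is acetic acid, in which C5 now bears O8 as its hydroxyl oxygen. In the other, C7 bears two double bonds, one to the methylene carbon and one to N2, and N2 bears the amino group.

One level throughout, B3LYP-D3(BJ)/def2-SVP, gas phase, geometries and harmonic frequencies included; in this class one molecule passes through the saddle point; each barrier is taken from the minimum at the reactant end of the path. At absolute zero the vibrations still hold energy, the zero-point energy; its change up to the saddle point corrects the electronic barrier. This step's barrier: 71.1 kcal/mol in electronic energy, 67.9 kcal/mol with zero-point energy; the correction is -3.2 kcal/mol. Four in five of 134 counted steps of the class show a correction from -4.0 kcal/mol to -2.3 kcal/mol, median -3.2 kcal/mol; this step's correction lies inside that range. For a further step of the class: its electronic barrier less 3.2 kcal/mol, margin 0.9 kcal/mol: enough in at least four of five counted steps. Here: 67.9 kcal/mol with the median correction, 67.9 kcal/mol by the calculation: 0.0 kcal/mol apart, inside the margin.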